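I start where the forecaster started. The forecaster thought of a group transfer in one ring-shaped move, with the formyl hydrogen handed to the remote imine nitrogen. Let me set the structures down before I follow that thought. The two molecules are these: partner A is `O=[CH:2]O`, which bears H2 and C2, and partner B is `[H]/[N:5]=[CH:6]/[N:9]=[C:8]=C`, which bears N5, C6, C8 and N9. The product is `C=[C:8](/[N:9]=[CH:6]\[NH2:5])[C:2](=O)O`. Reading the drawings, C2-C8 forms. N5-H2 forms. C2-H2 breaks. The reacting atoms H2, C2, C8, N9, C6 and N5 make a ring of six atoms at the transition state. That much anyone can read off.

Now the forecaster's reasoning toward a barrier. The forecaster judged the formyl hydrogen to be a poor one to give away. It reasoned that breaking this bond on a carbonyl carbon would cost a great deal, with no stabilised carbon centre expected to pay it back. The forecaster argued that the central carbon of the cumulated unit should welcome a new carbon-carbon bond. It thought the relay of the hydrogen over the long chain would make the cyclic array awkward. The forecaster concluded that the barrier should be high.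

Then the geometry. The forecaster pictured a new carbon-carbon bond that would still be long at the saddle point. It expected the new bond from nitrogen to hydrogen to be partly made there. The forecaster reasoned that the hydrogen would sit between its old and its new partner, so the transition state should be central.

Now I turn to the calculation.

I take the geometry of the saddle point as my opening question. How long is the carbon-carbon contact? The optimised structure has C2-C8 at 2.27 Å at the transition state. The forecast of 2.15 Å for C2-C8 is 0.12 Å shorter than the calculated value and counts as a hit. For reference, the path finishes with C2-C8 at 1.50 Å at the product end of the path.

Next the hydrogen. On the nitrogen side I find N5-H2 at 1.29 Å at the transition state. On this length, the forecast of 1.35 Å for N5-H2 is 0.06 Å longer than the calculated value and counts as a hit. On the carbon side the same hydrogen shows C2-H2 at 1.39 Å. What moves in the imaginary mode? The saddle point carries a single imaginary frequency of 1524i cm-1. Within that mode, C2-H2 makes up 50% of the stretching of the three forming and breaking bonds in the imaginary mode, and N5-H2 makes up 49% of the stretching of the three forming and breaking bonds in the imaginary mode.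

Now I want to know how far each bond has come. A word on terms: by bond order is meant the Wiberg bond order in the IAO basis, by charge the IAO charge, at B3LYP-D3(BJ)/def2-SVP. For the carbon-carbon bond, C2-C8 stands at 24% of its change in bond order at the transition state. For the hydrogen's new bond, N5-H2 stands at 51% of its change in bond order. For its old bond, C2-H2 stands at 51% of its change in bond order. Over all of them, the three forming and breaking bonds have made 42% of their change in bond order on average. Where does that place the saddle point on the path? The blind forecast that the transition state would be central holds: the saddle point is central.

The energy is left. The convention comes with it: barriers are counted from the separated molecules; unless something else is named they are given in electronic energy, in the gas phase, at M06-2X/def2-TZVP//B3LYP-D3(BJ)/def2-SVP. I look at what each molecule pays to reach its shape in the ring. In the calculation, the 24.1 kcal/mol of electronic energy to distort partner A, the 17.9 kcal/mol of electronic energy to distort partner B and the electronic interaction energy of -16.7 kcal/mol between them add up to the barrier of 25.3 kcal/mol in electronic energy above the separated molecules at B3LYP-D3(BJ)/def2-SVP in the gas phase. Between the two costs, the electronic distortion energy of partner A at B3LYP-D3(BJ)/def2-SVP in the gas phase, 24.1 kcal/mol, is larger than that of partner B, 17.9 kcal/mol.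

That was the level of the geometry. The climb I am after comes out as a 32.6 kcal/mol barrier in electronic energy above the separated molecules at M06-2X/def2-TZVP//B3LYP-D3(BJ)/def2-SVP in the gas phase. The blind forecast of 32.0 kcal/mol for the barrier in electronic energy above the separated molecules at M06-2X/def2-TZVP//B3LYP-D3(BJ)/def2-SVP in the gas phase lies 0.6 kcal/mol under the calculated value and counts as a hit.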